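How far into the transition state does a single group on the carbonyl carbon reach when a fluorinated diene closes a ring with an aldehyde? The reaction of the difluoromethyl member is drawn as `C[C:6](=[CH2:2])[C:8](F)=[CH2:1].FC(F)[CH:9]=[O:4]>>C[C:6]1=[C:8](F)[CH2:1][O:4][C@@H:9](C(F)F)[CH2:2]1`. The diene `[CH2:2]=[C:6](C)[C:8](=[CH2:1])F` carries a methyl group on C6 and a fluorine on C8, and its two methylene ends are C1 and C2. The aldehyde `[O:4]=[CH:9]C(F)F` offers C9 and O4. Two bonds form, C2-C9 and C1-O4, and a ring of six atoms closes through O4, C1, C8, C6, C2 and C9. C6-C8 rises to a double bond, and C2-C6, C8-C1 and C9-O4 each drop to a single bond. The product is `C[C:6]1=[C:8](F)[CH2:1][O:4][C@@H:9](C(F)F)[CH2:2]1`. The second member keeps the diene and takes the aldehyde `[O:4]=[CH:9]c1ccccc1Cl`, which leads to `C[C:6]1=[C:8](F)[CH2:1][O:4][C@H:9](c2ccccc2Cl)[CH2:2]1`. Difluoromethyl gives way to 2-chlorophenyl on C9, and nothing else in the pair differs. The change sits directly on a reacting atom: C9 is the carbon of the new bond C2-C9, and it is bonded to O4, the oxygen of the new bond C1-O4.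

Several questions are open. Does the group on C9 alter the barrier, and by how much? Does its effect stay at C2-C9, or does it pass on to C1-O4? Do the charges on the reacting atoms differ between the members? Where does each reaction end?

The level is ωB97M-V/def2-TZVP//B3LYP-D3(BJ)/def2-SVP in the gas phase, the energies are given in electronic energy and a barrier is counted from the separated molecules, unless something else is named. From the difluoromethyl member to the 2-chlorophenyl member the barrier in electronic energy above the separated molecules at ωB97M-V/def2-TZVP//B3LYP-D3(BJ)/def2-SVP in the gas phase goes up by 5.9 kcal/mol, from 21.2 kcal/mol to 27.1 kcal/mol.

The transition states come next, one bond at a time. In both members the reacting atoms form a ring of six atoms there, with an exo shape. By bond order is meant the Wiberg bond order in the IAO basis, by charge the IAO charge, at B3LYP-D3(BJ)/def2-SVP. What happens at the changed atom itself, in C2-C9? C2-C9 at the transition state of the 2-chlorophenyl member, 2.08 Å, is longer than that bond at the transition state of the difluoromethyl member, 2.00 Å. And one atom along, at O4, in the other new bond? C1-O4 at the transition state of the difluoromethyl member, 2.12 Å, is longer than that bond at the transition state of the 2-chlorophenyl member, 1.96 Å. Which of the two new bonds has come further in the difluoromethyl member? C2-C9 is further along than C1-O4 at the transition state of the difluoromethyl member. For the place of the saddle point on the path, the transition state is central in both members.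

The charges are the next thing to read. The two members are about the same in the charge on C2, the charge on C9 and the charge on O4, all at the transition state. At the methylene end C1, the optimised structures show -0.18 e on C1 at the transition state of the difluoromethyl member and -0.16 e on C1 at the transition state of the 2-chlorophenyl member.

Each step ends at its six-membered ring, and for that end point the reaction energy in electronic energy between the separate, relaxed molecules of the two sides at ωB97M-V/def2-TZVP//B3LYP-D3(BJ)/def2-SVP in the gas phase for the difluoromethyl member, -32.9 kcal/mol, is lower than that for the 2-chlorophenyl member, -25.9 kcal/mol. For the barriers of the two members, the barrier in electronic energy above the separated molecules at B3LYP-D3(BJ)/def2-SVP in the gas phase for the 2-chlorophenyl member, 21.2 kcal/mol, is higher than that for the difluoromethyl member, 14.1 kcal/mol. Does the C2-C9 distance at the transition state go along with the barrier here?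

In this pair the lower barrier in electronic energy above the separated molecules at ωB97M-V/def2-TZVP//B3LYP-D3(BJ)/def2-SVP in the gas phase goes with the shorter C2-C9 distance at the transition state.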